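A: Start from the drawing, `CO[C:6](=[CH2:7])[O:4][CH2:8][C:3](C(F)F)=[CH2:1]`. The forecaster thought at once of a sigmatropic shift through a ring of six atoms, with no intermediate expected on the way.

B: Read me the ring.

A: C7, C6, O4, C8, C3, C1. C7-C1 forms and O4-C8 breaks. C6-O4 rises to a double bond, C8-C3 rises to a double bond, C7-C6 drops to a single bond and C3-C1 drops to a single bond. The result is `CO[C:6]([CH2:7][CH2:1][C:3](C(F)F)=[CH2:8])=[O:4]`. A methoxy group sits on C6 and a difluoromethyl group on C3.

B: What did the forecaster make of those two groups?

A: The forecaster reasoned that the methoxy group should push charge toward the oxygen end and should ease the climb. It reasoned that the difluoromethyl group would pull density from the allyl part and would take back a share of that help.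

B: And the boat shape of the ring?

A: The forecaster expected an eclipsing penalty and poorer overlap from the boat, so the climb should come out above what a chair would ask. From these three thoughts it guessed its barrier.

B: How did it picture the geometry?

A: The forecaster pictured the breaking bond as quite stretched while the forming bond would still be long. It judged that such an arrangement would lie close to neither end of the path, so it guessed a central transition state.

B: Then the optimised saddle point. Where is the new carbon-carbon contact?

A: The boat-shaped ring has C7-C1 at 2.49 Å at the transition state, against C7-C1 at 1.55 Å at the product end of the path. The blind forecast of 2.30 Å for C7-C1 at the transition state was 0.19 Å too short.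

B: What of the carbon-oxygen bond that is given up?

A: It begins as O4-C8 at 1.42 Å at the reactant end of the path, and the saddle point shows O4-C8 at 1.83 Å at the transition state. On that distance, the forecast of 2.02 Å for O4-C8 was 0.19 Å too long.

B: Lengths are one measure. How far have the bonds come in bond order?

A: A word on the measure: the bond orders are of Wiberg's kind, in the IAO basis and the charges are IAO charges, at B3LYP-D3(BJ)/def2-SVP. The calculation finds C7-C1 with a bond order of 0.26 at the transition state and O4-C8 with a bond order of 0.50.

B: As shares of the whole change?

A: C7-C1 stands at 26% of its change in bond order, and O4-C8 stands at 46% of its change in bond order. At the transition state, C7-C1 is less advanced than O4-C8.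

B: What do the four bonds do that only shift their order?

A: Around the ring stand C6-O4 with a bond order of 1.31 at the transition state and C8-C3 with a bond order of 1.29. The other pair is C7-C6 with a bond order of 1.49 and C3-C1 with a bond order of 1.57.

B: Is there a single figure for how evenly all six move?

A: Yes, the analysis yields a synchronicity of 0.72 at the transition state, and along the path the bonds change in one stage.

B: Do the charges move at the two ends of the breaking bond?

A: The oxygen goes from O4 with a charge of -0.35 e at the reactant end of the path to O4 with a charge of -0.43 e at the transition state. Its carbon partner goes from C8 with a charge of -0.04 e at the reactant end of the path to C8 with a charge of -0.10 e at the transition state.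

B: Where on the path does the saddle point then lie?

A: The two forming and breaking bonds have made 36% of their change in bond order on average. As to its place, the blind forecast that the transition state would be central does not hold: the saddle point is early.

B: Now the energies. On what footing?

A: For all of them, what follows is free energy (low modes after Grimme, 1 M) at PBE0-D3(BJ)/def2-TZVP on geometries from B3LYP-D3(BJ)/def2-SVP in the gas phase wherever nothing else is named, with each barrier counted from the reactant at its lowest located minimum. The whole step comes with a -37.1 kcal/mol reaction energy in free energy (low modes after Grimme, 1 M) between the separate, relaxed molecules of the two sides at PBE0-D3(BJ)/def2-TZVP//B3LYP-D3(BJ)/def2-SVP in the gas phase.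

B: How high is the climb?

A: The boat saddle point stands for a 22.2 kcal/mol barrier in free energy (low modes after Grimme, 1 M) above the reactant at its lowest located minimum at PBE0-D3(BJ)/def2-TZVP//B3LYP-D3(BJ)/def2-SVP in the gas phase. The blind forecast of 28.0 kcal/mol for the barrier in free energy (low modes after Grimme, 1 M) above the reactant at its lowest located minimum at PBE0-D3(BJ)/def2-TZVP//B3LYP-D3(BJ)/def2-SVP in the gas phase was 5.8 kcal/mol too high.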